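Start with the groups on the reacting atoms, as this reaction draws them: `CC(=O)[C:8]#[N+:4][O-:9].C[C:1](C)=[CH:5]C=O>>CC(=O)[C:8]1=[N:4][O:9][C:1](C)(C)[C@H:5]1C=O`. As drawn, from left to right, this step is a 1,3-dipolar cycloaddition of a nitrile oxide to an alkene.

What do you have on the left? The nitrile oxide is a chain of three atoms, C8, N4 and O9. C8 carries an acetyl group, so a ketone carbonyl stands right next to this reacting carbon, and C8 bears no hydrogen. C8 is joined to N4 by a triple bond. N4 has the positive formal charge, and O9, singly bonded to N4, has the negative one.

And the alkene? It is an unsaturated aldehyde, and C5-C1 is its double bond. C1 carries two methyl groups and no hydrogen. C5 carries one hydrogen and a formyl group, so an aldehyde carbonyl stands right next to this reacting carbon.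

Which end of the alkene meets which end of the nitrile oxide? You can read that off the drawn product: C8 is bonded to C5, the carbon with the formyl group, and O9 is bonded to C1, the carbon with the two methyl groups. So two bonds form, C8-C5 and O9-C1. C8-N4 is a triple bond on the left and a double bond on the right, and C5-C1 drops to a single bond. The formal charges on N4 and O9 are absent from the drawn product.

What is new in the product? It has a five-membered ring made of C8, N4, O9, C1 and C5. C8 keeps its acetyl group, C1 its two methyl groups, and C5 its hydrogen and formyl group, and C5 is drawn as a defined stereocentre.

Geometries from B3LYP-D3(BJ)/def2-SVP; on them electronic energies in the gas phase, barriers from the separated molecules. This step's barrier reads 14.8 kcal/mol at B3LYP/def2-SVP and 6.3 kcal/mol at B3LYP-D3(BJ)/def2-SVP, a move by -8.5 kcal/mol. The class's own record, 1,453 steps computed alike: a median move of -7.7 kcal/mol, eight of ten from -9.1 kcal/mol to -6.3 kcal/mol: this step lies inside that span. What to allow for on a next step of this class computed alike: 1.4 kcal/mol around the barrier at B3LYP/def2-SVP with the class's median added, as in eight of ten or more of these steps. For this step too the sum came within the allowance: 7.1 kcal/mol, 0.8 kcal/mol from its barrier at B3LYP-D3(BJ)/def2-SVP.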